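How high is the barrier of this step in each of the two calculations, and what allowance goes with a next step of its kind?

Let us start from the drawing, `c1ccc(N2CC[C:2](=[O+:4][O-:8])CC2)cc1>>c1ccc(N2CC[C:2]3(CC2)[O:8][O:4]3)cc1`, and read off what sits on and next to the reacting atoms. The step drawn here, read from left to right, is a closure of a carbonyl oxide to a dioxirane. C2 is a carbon of a six-membered ring that holds one nitrogen, and that nitrogen, opposite C2 across the ring, carries a phenyl group. Two ring methylene groups flank C2, and no hydrogen sits on it. C2 is doubly bonded to O4, which carries a positive formal charge. O4 is in turn singly bonded to O8, the terminal oxygen, which carries a negative formal charge. In the step, the new bond C2-O8 forms, and C2-O4 drops to a single bond. What is new in the product is a three-membered ring of C2, O4 and O8, which shares C2 with the six-membered ring as a spiro centre; C2 now bears two oxygen atoms, and both formal charges are gone.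

Geometries from B3LYP-D3(BJ)/def2-SVP; on them electronic energies in the gas phase, barriers from the reactant at its lowest located minimum. 21.9 kcal/mol at M06-2X/def2-TZVP, 19.4 kcal/mol at ωB97M-V/def2-TZVP: this step's barrier moves by -2.5 kcal/mol between the two. Computed alike, 32 steps of its class show a median move of -2.5 kcal/mol; eight of ten are found in the span from -2.8 kcal/mol to -2.3 kcal/mol: this step lies inside that span. On a next step computed alike the M06-2X/def2-TZVP barrier and the class's median together estimate the barrier that ωB97M-V/def2-TZVP would give, allowance 0.3 kcal/mol: it held in eight of ten or more of these steps. By themselves this step's two barriers differ by 2.5 kcal/mol; adding the median gives 19.4 kcal/mol and leaves 0.0 kcal/mol: within the allowance. This step is not among the 32 steps counted.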